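To make in `C[C:2](=[CH2:5])[C:6](C)=[O:8].C[C:4]1=[CH:3]C1>>C[C:2]1=[C:6](C)[O:8][C@H:3]2C[C@@:4]2(C)[CH2:5]1`: two new bonds, C5-C4 and O8-C3. As drawn, from left to right, this step is a hetero-Diels-Alder reaction of a heterodiene with an alkene. C5-C2 drops to a single bond, C6-O8 drops to a single bond, C4-C3 drops to a single bond, and C2-C6 rises to a double bond. The heterodiene is `[CH2:5]=[C:2](C)[C:6](C)=[O:8]`, a ketone: O8 is the carbonyl oxygen on C6, C6 carries a methyl group and is joined to C2, and C2 carries another methyl group and ends in the methylene carbon C5. The alkene is `C[C:4]1=[CH:3]C1`, a three-membered carbon ring with its double bond between C4 and C3 and an unlabelled methylene as the third ring member. C4 carries a methyl group; C3 carries one hydrogen. The product `C[C:2]1=[C:6](C)[O:8][C@H:3]2C[C@@:4]2(C)[CH2:5]1` is a bicycle: a six-membered ring running C2, C6, O8, C3, C4, C5, fused at C3 and C4 to the three-membered ring. C5 now links C2 to C4, O8 now links C6 to C3, and C3 and C4 are both drawn as stereocentres. Both levels are run on one set of geometries, from B3LYP-D3(BJ)/def2-SVP; electronic energies in the gas phase are used throughout; by reaction energy is meant the difference between the separate, relaxed molecules of the two sides. This step's reaction energy is -43.0 kcal/mol at B3LYP/def2-SVP and -49.9 kcal/mol at B3LYP-D3(BJ)/def2-SVP, a shift of -6.9 kcal/mol. Over 174 counted steps of this class, the median shift is -6.8 kcal/mol and eight of ten fall between -8.8 kcal/mol and -5.6 kcal/mol; this step is not among those counted; it lies inside that span. As to a further step of the class, the estimate of the reaction energy at B3LYP-D3(BJ)/def2-SVP is the value at B3LYP/def2-SVP less 6.8 kcal/mol, usually to within 2.0 kcal/mol, as far as that span reaches from the median; such a margin covers the move from one level to the other and says nothing of the error left at the second. Applied to this step, the rule turns -43.0 kcal/mol into -49.8 kcal/mol (less 6.8 kcal/mol); at B3LYP-D3(BJ)/def2-SVP the calculation gives -49.9 kcal/mol; 0.1 kcal/mol apart, inside the margin.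

How often such an estimate holds was counted on some computed cases of the class; for further cases it may hold less often.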